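`COc1cccc(-[n:8]2[n:6][c:2](C)[o:7][c:1]2=O)c1>>COc1cccc([N-:8][N+:6]#[C:2]C)c1.O=[C:1]=[O:7]`

`C[Si](C)(C)C[n:8]1[n:6][c:2](C)[o:7][c:1]1=O>>C[Si](C)(C)C[N-:8][N+:6]#[C:2]C.O=[C:1]=[O:7]`

Taken from left to right as drawn, the one reaction is a loss of carbon dioxide from a 1,3,4-oxadiazol-2(3H)-one to a nitrile imine and so is the other.

The single change between the two structures is the group on N8: a 3-methoxyphenyl ring in the 3-methoxyphenyl member, a (trimethylsilyl)methyl group in the (trimethylsilyl)methyl member. On the left-hand side of each reaction stands one molecule, a five-membered ring of the atoms N8, N6, C2, O7 and C1, with a carbonyl oxygen outside the ring on C1. On the right-hand side stand two molecules: carbon dioxide, built from C1, O7 and that carbonyl oxygen, and an open chain that runs from N8 through N6 to C2. In both members C2-O7 and N8-C1 break, so the ring is open on the right-hand side. C1-O7 rises to a double bond. C2-N6, a double bond in the ring, is a triple bond in the open chain. No bond joins two atoms that were unbonded on the left-hand side. On the right-hand side N6 carries a positive formal charge and N8 a negative one, whereas both are uncharged in the ring. In the 3-methoxyphenyl member a ring carbon of the group is bonded directly to N8; in the (trimethylsilyl)methyl member a methylene carbon is bonded to N8, and the silicon stands on that methylene carbon. On both sides of each reaction the group sits on N8, an atom whose bond to C1 is gone on the right-hand side.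

The same structures, optimised at B3LYP-D3(BJ)/def2-SVP, are used for both kinds of energy, and the harmonic frequencies come from that level; one definition serves both members: right-hand side less left-hand side, taken between the separate, relaxed molecules of the two sides; which member has the lower, that is the more negative, reaction energy is said only for differences above 1.0 kcal/mol; the four reaction energies are computed at B3LYP-D3(BJ)/def2-SVP for the gas phase; each free energy is that of ideal gases at 1 atm and 298.15 K; two product molecules have more free motion than the one reactant had, and only the free energy counts that gain of entropy. Taken in electronic energy, the reaction energy is 45.4 kcal/mol in the 3-methoxyphenyl member's case and 50.4 kcal/mol in the (trimethylsilyl)methyl member's; the two differ by 5.0 kcal/mol, with the 3-methoxyphenyl member the lower. The 3-methoxyphenyl member has a reaction energy of 28.8 kcal/mol in free energy, the (trimethylsilyl)methyl member one of 34.0 kcal/mol; the difference comes to 5.2 kcal/mol, and the lower value belongs to the 3-methoxyphenyl member. On paper, the (trimethylsilyl)methyl member's reaction forwards and the 3-methoxyphenyl member's backwards add up to an exchange, whose energy is the (trimethylsilyl)methyl member's reaction energy less the 3-methoxyphenyl member's. As the kind of energy changes, the 3-methoxyphenyl member's reaction energy shifts by -16.6 kcal/mol, the (trimethylsilyl)methyl member's by -16.4 kcal/mol; the difference reads +5.0 kcal/mol in electronic energy and +5.2 kcal/mol in free energy and so changes by 0.2 kcal/mol. The count for this class covers 86 pairs built from 41 reactions: 0.3 kcal/mol is the median size of a difference's change, 16.4 kcal/mol that of a reaction energy's shift; in eight pairs out of ten the change is 0.7 kcal/mol or less; a lower member can be named in electronic energy in 49 pairs: in free energy the same member is lower in 44, the other in none, and the call is too close in 5; this pair is part of that count. Looking ahead to the next pair of this class, the difference in electronic energy serves as the estimate in free energy, to within 0.7 kcal/mol eight times out of ten; the ranking is kept in 44 of 49 ranked pairs; single reaction energies are shifted at least twice as much, 16.4 kcal/mol against 0.3 kcal/mol in the median; what is measured is the change of the kind of energy, not the error of the harmonic treatment. For this pair the rule is off by 0.2 kcal/mol, a miss within the 0.7 kcal/mol that covers eight pairs in ten; in electronic energy as in free energy, the lower reaction energy belongs to the 3-methoxyphenyl member.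

How often such an estimate holds was counted on some computed cases of the class; for further cases it may hold less often.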